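How high is the barrier of this step, and where does the end lie against the start? An answer begins at the drawing, which gives the whole step: `[CoH:3]<-1(<-[C-]#[O+])(<-[C-:1]#[O+])(<-[C-]#[O+])<-[CH2:4]=[CH:5]1CN1[C@@H](c2c(CC1)cccc2)c1ccccc1>>[Co:3](<-[C-:1]#[O+])(<-[C-]#[O+])([C@H:5](CN1CCc2c([C@H]1c1ccccc1)cccc2)[CH3:4])<-[C-]#[O+]`.

What happens here is a hydride shift from cobalt to the end carbon of a bound alkene. An arrow in the drawing marks a ligand atom that lends electrons to the metal, and neighbouring carbons with arrows are held side-on as one unit. Read this way, the left side of the drawing has cobalt, labelled Co3, at its centre. The ligands of Co3 at the start include three carbon monoxide ligands, and C1 is the carbon of the labelled ligand. Co3 also holds the hydride H3 and the terminal alkene C4-C5, with C4 as its methylene end. C5 carries a methylene group that leads to the nitrogen of a tetrahydroisoquinoline, and this ring system bears a phenyl group on the stereocentre beside the nitrogen. The same amine group appears on both sides of the step. On the right side, Co3 keeps its carbonyl ligands and holds C5 by a direct bond. C5 is now a saturated carbon bearing cobalt, the amine arm and C4, and C4 ends a methyl group that contains H3. C4-H3 forms, and Co3-H3 and Co3-C4 pass into an agostic contact.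

Both energies and geometries come from OrbMol v2, which is a neural network potential; OrbMol v2 was fitted to ωB97M-V/def2-TZVPD, and a small network trained at that level on like steps corrected energies and geometries alike. The drawing leaves several matters open. How does the alkene lie against the metal at the start? Where does C1 stand against H3 as the hydrogen travels? What still ties H3 and C4 to Co3 at the end? Which spin state carries the complex? Which other forms of the complex, and which other groups of the molecule, come into play?

The alkene starts lined up with the bond from Co3 to H3. At the start C1 stands opposite H3 on Co3, and at the end it stands beside H3. The drawing leaves it out, but at the end H3 and C4 are still held by Co3, an agostic contact. The complex was taken as a singlet at all three points. Forms with the ligands rearranged were not computed, and no other reactive group of the molecule was examined.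

The shape at the three points comes next, beginning with the hydrogen in transit. Co3-H3 moves from 1.48 Å through 1.49 Å in the transition structure to 1.75 Å. At the saddle point C4-H3 is 1.72 Å, at the end 1.17 Å. The angles place H3 in its passage: at the transition state the angle C5-Co3-H3 comes to 91°, and the angle Co3-H3-C4 measures 83° in the transition state. The carbon side of the step follows, where the side-on hold gives way to the direct bond at C5. Co3-C4 moves from 2.21 Å at the start to 2.14 Å at the saddle point and to 2.21 Å at the end. Co3-C5 moves from 2.10 Å at the saddle point to 1.96 Å at the end. C5-C4 is 1.36 Å at the start, 1.39 Å in the transition structure and 1.50 Å at the end.

Last come the energies. Gas-phase electronic energy is meant, counted from the starting form. In answer to the opening question, the step passes through a saddle point 1.1 kcal/mol above the start. The barrier belongs to one initial conformer. The second minimum sits 8.5 kcal/mol below the first. One barrier of the step, forward or back, lies near the method's error. Zero-point energy is not part of the electronic energies, while a hydrogen moves in this step. The drawing fixed which carbon ends on cobalt, and the calculation did not choose it.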